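`C=[C:3]([O:2][C:4](=C)C)[NH2:1]`

In the reactant a single oxygen, O2, links two alkene carbons: C3 carries the amino group on N1 and a methylene end, and C4 carries a methyl group and a methylene end. The reaction as drawn is `C=[C:3]([O:2][C:4](=C)C)[NH2:1]>>C=[C:4](C)[NH2:1].C=[C:3]=[O:2]`. A carbon-nitrogen bond forms, a carbon-nitrogen bond breaks, a carbon-oxygen bond breaks and a carbon-oxygen single bond becomes a double bond: this step and the other members of its class, steps that start from one molecule, taken from two public data sets and computed anew, share this pattern of bonds. Membership goes by the changing bonds and by which of them share an atom, not by what else the molecule bears; the largest member has 10 non-hydrogen atoms. Four atoms take part, N1, C3, O2 and C4, and in the reactant they form an open chain with N1 and C4 at its ends. Neither C3 nor C4 bears a hydrogen, and the molecule as drawn has no ring and no formal charge. At the saddle point the four reacting atoms form a ring. C4-N1 is the new bond, and C3-N1 breaks, with the amino nitrogen passing from C3 to C4. C4-O2 breaks as well, and C3-O2 rises to a double bond. The one molecule of the reactant comes apart into two products. In `C=[C:4](C)[NH2:1]` C4 bears N1, its methyl group and its methylene end; in `C=[C:3]=[O:2]` C3 bears O2 through a double bond and its methylene carbon through another. Gas phase, electronic energies, barriers from the minimum at the reactant end of the path; the geometries come from B3LYP-D3(BJ)/def2-SVP. 57.5 kcal/mol at B3LYP/def2-SVP, 57.0 kcal/mol at B3LYP-D3(BJ)/def2-SVP: this step's barrier moves by -0.5 kcal/mol between the two. Its class, 128 steps computed alike, has a median of -0.9 kcal/mol for that change, with eight of ten from -2.0 kcal/mol to -0.4 kcal/mol: this step lies inside that span. The class moves by -0.9 kcal/mol in the median, by less than its allowance; on a single step the median may help or not; for a next step of this class computed alike, add the class's median to its barrier at B3LYP/def2-SVP and allow 1.1 kcal/mol either way for the barrier at B3LYP-D3(BJ)/def2-SVP: of the steps counted, eight of ten or more bear that out. With nothing added this step's barriers at B3LYP/def2-SVP and at B3LYP-D3(BJ)/def2-SVP lie 0.5 kcal/mol apart; the class's median added gives a sum of 56.6 kcal/mol, 0.4 kcal/mol away: within the allowance. The 128 steps counted include this step.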